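Student: In the step `Clc1ccccc1S[C:9]([O:5][CH2:7][CH:3]=[CH2:8])=[S:4]>>Clc1ccccc1S[C:9](=[O:5])[S:4][CH2:8][CH:3]=[CH2:7]`, which bonds change, and what can I say about its barrier?

Tutor: Begin with the neighbours of the reacting atoms as drawn. C9 bears S4 by a double bond, O5 by a single bond, and a further sulfur, which carries a benzene ring with a chlorine on the ring carbon next to the one bonded to that sulfur. O5 carries the allyl chain: C7 is the methylene carbon bonded to O5, C3 is the middle carbon with one hydrogen, and C8 is the methylene end, doubly bonded to C3. As drawn, from left to right, this step is a [3,3] rearrangement of an O-allylic thiono compound to the S-allylic thiolo compound, drawn as one step. S4-C8 forms and O5-C7 breaks. C9-O5 rises to a double bond, and S4-C9 drops to a single bond. In the chain, C3-C8 drops to a single bond and C7-C3 rises to a double bond. In the product, `[CH2:7]=[CH:3][CH2:8][S:4][C:9](=[O:5])Sc1ccccc1Cl`, C9 is a carbonyl carbon flanked by two sulfurs, and C7 is the methylene end of the chain on S4.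

Barriers are told in electronic energy, at B3LYP-D3(BJ)/def2-SVP; the structures are the gas-phase ones throughout, and a solvent model is laid on them in single-point calculations; each barrier stands above the reactant at its lowest located minimum. In the gas phase this step's barrier is 24.5 kcal/mol; in a conductor-like polarizable continuum model of acetonitrile it is 22.9 kcal/mol: a change of -1.6 kcal/mol. Across the 367 steps counted in this class, a median shift of -1.6 kcal/mol is found, and a span of -2.5 kcal/mol to -0.5 kcal/mol for eight of ten; this step belongs to those counted and lies within that span. Should a further step of the class come up, the estimate of the barrier in the conductor-like model of acetonitrile is the value in the gas phase less 1.6 kcal/mol, the margin being 1.1 kcal/mol, the span's greatest distance from the median; the margin takes up the spread of the shift: how near a continuum model comes to a real solvent is another matter; with 1.1 kcal/mol of margin on 1.6 kcal/mol, eight cases of ten share the sign of the shift, while its size runs from -2.5 kcal/mol to -0.5 kcal/mol. Put to this step, the rule gives 24.5 kcal/mol less 1.6 kcal/mol, or 22.9 kcal/mol: to the tenth the barrier computed in the conductor-like model of acetonitrile; had nothing been taken off, 1.6 kcal/mol would lie between the two.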